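What happens to the bonds of the four-membered ring in `C[Si](C)(C)C[C:7]1=[N:2][C@H:5](C)[CH2:8]1>>C[Si](C)(C)C[C:7](=[CH2:8])/[N:2]=[CH:5]\C`, and how high is the barrier to that change?

The bond that has to be broken is C8-C5, and no pair of atoms that stood apart in the reactant has to be joined. C8-C5 breaks, C8-C7 rises to a double bond, N2-C5 rises to a double bond, and C7-N2 drops to a single bond.

Read the reactant round its ring: C7 is joined to N2 by a double bond and to C8 by a single bond, N2 is joined to C5 by a single bond, and C5 closes the ring to C8 by a single bond, so the ring holds one nitrogen and three carbons. Outside the ring, C7 bears the trimethylsilylmethyl group, C5 bears a methyl group and one hydrogen, and C8 is a methylene carbon with two hydrogens.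

With C8-C5 broken, the ring is open and C8 and C5 each lack a bond. C8 can make good that lack only toward C7, and C5 only toward N2. C7 and N2 then each carry one bond too many, so C7-N2 drops to a single bond.

The product is an open chain running C8, C7, N2, C5, with a double bond, a single bond and a double bond along it. C8 ends the chain as a methylene carbon. C7 still bears the trimethylsilylmethyl group, and C5 still bears its methyl group and hydrogen. Every hydrogen stays on its carbon. C5 carries four different substituents in the reactant and is a stereocentre as drawn; in the product it is a doubly bonded carbon with three neighbours. The product has instead a defined arrangement at N2-C5: C7 and the methyl group stand on the same side of that double bond.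

How high is the barrier to this opening?

Energies are electronic, at B3LYP-D3(BJ)/def2-SVP; the barrier is counted from the minimum at the reactant end of the path; each number in a solvent rests on single points at the gas-phase geometries and is set against the gas phase; 0.5 kcal/mol or less counts as about the same. The calculation gives the opening of the ring a barrier of 38.0 kcal/mol in the gas phase. In the conductor-like model acetonitrile raises the barrier by 1.1 kcal/mol and toluene raises it by 0.6 kcal/mol. In SMD acetonitrile raises the barrier by 1.8 kcal/mol and toluene raises it by 1.1 kcal/mol. The two continuum models part most for acetonitrile: SMD gives a barrier 0.7 kcal/mol higher than the conductor-like model. By charge is meant the IAO charge. The labelled atoms are N2, C5, C7 and C8, the atoms of the ring as drawn, and at them C8-C5 breaks, C8-C7 and N2-C5 rise to double bonds, and C7-N2 drops to a single bond. At the transition state the labelled atoms bear 0.12 e more charge, signs aside, than at the reactant end of the path. Of every 100 steps computed alike whose labelled atoms bear over 0.10 e more charge, signs aside, at the transition state, acetonitrile in the conductor-like model lowers the barrier in 64, leaves it about the same in 21 and raises it in 15: this step is one of the 15 with the higher barrier; in SMD acetonitrile raises this step's barrier.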